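A: Read the reactant `C[C:7]12C[C:2]1(O)[C:6]1(C)C[CH:1]21` as drawn. C7, C2, C6 and C1 make a four-membered ring, with ring bonds C7-C2, C2-C6, C6-C1 and C1-C7. One methylene group bridges C7 and C2, so these two also share a three-membered ring. A second methylene group bridges C6 and C1 in the same manner.

B: And the groups on those four carbons?

A: C7 bears a methyl group, C6 bears a methyl group, C2 bears the hydroxyl group, and C1 bears a hydrogen atom.

B: Now the product, `C[C:7]1=[CH:1]C[C:6](C)=[C:2](O)C1`. What has changed?

A: It is a six-membered ring with two double bonds. C2-C7 breaks and C6-C1 breaks. C2-C6 rises to a double bond, and C7-C1 rises to a double bond. Each methylene group keeps both of its bonds, so in the product each one links the two double bonds.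

B: So the two broken bonds are the ones shared between the four-membered ring and a three-membered ring. All four reacting atoms lie in that four-membered ring. The two breaking bonds are flanked differently: C2-C7 has the hydroxyl group at one atom and a methyl group at the other, C6-C1 a methyl group and a hydrogen atom. How long is each at the saddle point?

A: On the lengths, C6-C1 at the transition state, 2.04 Å, is longer than C2-C7, 1.87 Å.

B: Does the difference in length show up in how far each bond has changed?

A: A word on terms: by bond order is meant the Wiberg bond order in the IAO basis, by charge the IAO charge, at B3LYP-D3(BJ)/def2-SVP on the data set's geometries. The calculation finds that at the transition state, C6-C1 and C2-C7 are about equally far along. In shares, C2-C7 stands at 39% of its change in bond order at the transition state, and C6-C1 stands at 41% of its change in bond order.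

B: What of the two bonds that gain double-bond character?

A: The calculation gives a bond order of 1.31 for C2-C6 and a bond order of 1.30 for C7-C1.

B: Where does that place the saddle point between the two sides?

A: By the calculation, the saddle point is central.

B: The hydroxyl group sits on C2. Is charge spread unevenly over the four ring atoms?

A: The calculation shows C2 with a charge of 0.21 e at the transition state and C1 with a charge of -0.19 e.

B: Then the energies. What is the convention?

A: For the energies, barriers are counted from the reactant as the data set optimised it on its own; unless something else is named they are given in electronic energy, in the gas phase, at B3LYP-D3/TZVP. Bond orders and charges are ours, at B3LYP-D3(BJ)/def2-SVP on the geometries of the RGD1 data set; the energies are that set's own, at B3LYP-D3/TZVP; the set assigned the saddle point to this reaction with a trained classifier, and it reports no path followed from it at a DFT level. The data set lists this step in the opposite direction: the side told here as the reactant is the one that it lists as the product, and the barrier told here is counted from the data set's own energies of the saddle point and of that side.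

B: How high is the barrier?

A: The calculation gives a barrier in electronic energy at B3LYP-D3/TZVP in the gas phase (above the reactant as the data set optimised it on its own) that comes to 33.8 kcal/mol.

B: Three small rings on one side, one six-membered ring on the other. How do the two sides compare?

A: The calculation gives a -47.6 kcal/mol reaction energy in electronic energy at B3LYP-D3/TZVP in the gas phase (between the molecules of the two sides, each as the data set optimised it on its own).

B: And the way back?

A: For the back reaction the calculation gives a reverse barrier of 81.4 kcal/mol in electronic energy at B3LYP-D3/TZVP in the gas phase (above the product as the data set optimised it on its own).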